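`O=[S@@:9]1[CH2:5][CH:8]=[CH:3][CH2:2][O:1]1>>O=[S:9]=[O:1].[CH2:5]=[CH:8][CH:3]=[CH2:2]`

`O=[S@@:9]1[CH2:5][C:8](F)=[CH:3][CH2:2][O:1]1>>O=[S:9]=[O:1].F[C:8](=[CH2:5])[CH:3]=[CH2:2]`

The two reactions shown share their class: either one, taken from left to right as drawn, is a retro-hetero-Diels-Alder loss of sulfur dioxide from a sultine to a diene.

A fluorine atom on C8 in the fluoro member takes the place of the hydrogen atom on C8 in the hydrogen member; that is the one change of group. On the left-hand side of each reaction stands one six-membered ring of S9, C5, C8, C3, C2 and O1, with a further oxygen atom on S9. On the right-hand side stand two separate molecules, sulfur dioxide and an open-chain diene. The C5-S9 and C2-O1 bonds break. C5-C8 and C3-C2 rise to double bonds, O1-S9 rises to a double bond, and C8-C3 drops to a single bond. In the fluoro member the fluorine stands on C8 on both sides: C8 is itself an atom whose bonds to C5 and C3 change, and it stands next to C5, one end of the C5-S9 bond.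

Neither the kind of energy nor the level changes: each number is an electronic reaction energy at B3LYP-D3(BJ)/def2-SVP; either member's reaction energy is a difference between the separate, relaxed molecules of the two sides: right-hand side less left-hand side; the four numbers rest on the structures optimised in the gas phase; two reaction energies within 1.0 kcal/mol of each other are too close to call; otherwise the more negative one is named as the lower.

The reaction energies in the gas phase are 14.4 kcal/mol (the hydrogen member) and 12.8 kcal/mol (the fluoro member), so that the fluoro member lies 1.6 kcal/mol lower.

The hydrogen member has a reaction energy of 14.9 kcal/mol in a conductor-like polarizable continuum model of toluene, the fluoro member one of 13.1 kcal/mol: a difference of 1.8 kcal/mol, and the fluoro member lies lower.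

Run the fluoro member's reaction forwards and the hydrogen member's backwards, on paper: the energy of that exchange is the fluoro member's reaction energy less the hydrogen member's.

The step from the gas phase to the conductor-like model of toluene changes the reaction energy of the hydrogen member by +0.5 kcal/mol and that of the fluoro member by +0.3 kcal/mol; the difference between the two changes by 0.2 kcal/mol, from -1.6 kcal/mol to -1.8 kcal/mol.

Within the class (240 counted pairs from 221 reactions), the median sizes are 0.3 kcal/mol for the shift of a reaction energy and 0.2 kcal/mol for the change of a difference; in eight pairs out of ten the change stays at 0.4 kcal/mol or less; a lower member is named in the gas phase in 132 pairs; in the conductor-like model of toluene that member stays lower in 125, gives way in none, and the call is too close in 7; that count includes this pair.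

Given a further pair from this class, the difference in the gas phase serves as the estimate in the conductor-like model of toluene, to within 0.4 kcal/mol eight times out of ten; the ranking is kept in 125 of 132 ranked pairs; single reaction energies are shifted more, but less than twice as much: 0.3 kcal/mol against 0.2 kcal/mol in the median; the accuracy of the continuum model is not what these counts test.

This pair: a change of 0.2 kcal/mol in the difference, within the 0.4 kcal/mol that covers eight pairs in ten; the fluoro member stays the lower member, in the gas phase and in the conductor-like model of toluene.

How often such an estimate holds was counted on some computed cases of the class; for further cases it may hold less often.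

Oxidised sulfur needs a larger basis than def2-SVP. On the same geometries the more reliable ωB97M-V/def2-TZVP gives gas-phase reaction energies of +8.8 kcal/mol for the hydrogen member and +7.6 kcal/mol for the fluoro member.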